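Which bonds are new and which are gone in `c1ccc([C:4]#[N+:7][CH2-:6])cc1.C[C@H](Br)[CH:3]=[O:5]>>C[C@H](Br)[C@@H:3]1[C:4](c2ccccc2)=[N:7][CH2:6][O:5]1`, and what stands at each reacting atom?

The step drawn here, read from left to right, is a 1,3-dipolar cycloaddition of a nitrile ylide to a carbonyl group.

A phenyl group sits on C4, the carbon end of the ylide, and C4 is triply bonded to N7, which carries the formal positive charge. N7 also bears C6, a methylene end with the formal negative charge. The partner is an aldehyde: C3 carries one hydrogen and a double bond to O5. Its remaining neighbour is a carbon bearing bromine, a methyl group and one hydrogen, with its configuration drawn. The product is a single neutral molecule built on a five-membered ring of C3, C4, N7, C6 and O5. Two bonds are new: C4-C3 forms, and C6-O5 forms. No bond breaks as drawn. C3-O5 drops to a single bond, and the carbon-nitrogen triple bond of the ylide appears in the product as a double bond. In the ring, C3 holds one hydrogen and the bromine-bearing carbon, and it is a stereocentre with its configuration drawn. C4 keeps its phenyl group and is bonded to C3 and N7. C6 is a methylene group between N7 and O5.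

A reaction energy is the difference between the separate, relaxed molecules of the two sides; the two levels differ in how the energy is computed, not in the structures: the geometries are those of B3LYP-D3(BJ)/def2-SVP; the energies are electronic, in the gas phase.

From B3LYP-D3(BJ)/def2-SVP to B3LYP-D3(BJ)/def2-TZVP this step's reaction energy goes from -58.7 kcal/mol to -54.0 kcal/mol; that is a shift of +4.7 kcal/mol.

Among the 51 steps counted for this class, the shift has a median of +4.8 kcal/mol, eight of ten from +3.8 kcal/mol to +7.0 kcal/mol; this step, one of those counted, lies inside that span.

Given a further step of the class, add 4.8 kcal/mol to its reaction energy at B3LYP-D3(BJ)/def2-SVP to estimate the one at B3LYP-D3(BJ)/def2-TZVP, with a margin of 2.2 kcal/mol, as far as that span reaches from the median; the margin tells how well the one level can stand in for the other in this class, not how accurate either is.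

On this step: -58.7 kcal/mol plus 4.8 kcal/mol gives -53.9 kcal/mol, where B3LYP-D3(BJ)/def2-TZVP gives -54.0 kcal/mol; the difference, 0.1 kcal/mol, is inside the margin. B3LYP-D3(BJ)/def2-TZVP puts this step's reaction energy too high: on the same geometries ωB97M-V/def2-TZVP gives -64.9 kcal/mol.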